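`CC(=O)[C:1](C)=[N+:5]=[N-:8].c1cc([C:3]#[CH:9])ccn1>>CC(=O)[C@@:1]1(C)[N:5]=[N:8][CH:9]=[C:3]1c1ccncc1`

`CC(=O)[C:1](C)=[N+:5]=[N-:8].FC(F)[C:3]#[CH:9]>>CC(=O)[C@:1]1(C)[N:5]=[N:8][CH:9]=[C:3]1C(F)F`

Each of the two reactions drawn here, read from left to right, is a 1,3-dipolar cycloaddition of a diazo compound to an alkyne.

The diazo partner is the same in the 4-pyridyl member and the difluoromethyl member: a small diazo ketone. Its carbon C1 carries a methyl group and an acetyl group and is double-bonded to N5, which bears a formal plus charge. N5 is double-bonded in turn to the end nitrogen N8, which bears a formal minus charge. The other partner in both members is a terminal alkyne, with the triple bond C3-C9 and a hydrogen on C9.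

The bond changes on the drawing are shared as well. The new bond C1-C3 forms at one end of the diazo unit and the new bond N8-C9 forms at the other, so a ring closes. C1-N5 drops to a single bond, and C3-C9 is a double bond in the product. Nothing breaks outright: every atom of both partners ends up in the product.

The one group that is changed sits on C3, an atom of the new bond C1-C3. In the 4-pyridyl member it is a pyridine ring, joined through the carbon opposite its ring nitrogen. In the difluoromethyl member it is a carbon bearing two fluorines and a hydrogen.

Each product is a five-membered ring of C1, N5, N8, C9 and C3, with double bonds N5-N8 and C3-C9. C1 is now a ring carbon that keeps its methyl and acetyl groups, and the changed group stays on C3, right next to it.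

The geometries come from the gas phase for both media; at 1.0 kcal/mol or less a gap counts as too close to call; the numbers compared are electronic energies at B3LYP-D3(BJ)/def2-SVP; for either member a barrier is the height above the separated molecules.

The 4-pyridyl member's barrier stands at 12.0 kcal/mol and the difluoromethyl member's at 9.4 kcal/mol in the gas phase: the difluoromethyl member has the lower barrier, by 2.6 kcal/mol.

For the 4-pyridyl member the barrier in a conductor-like polarizable continuum model of toluene is 12.9 kcal/mol, for the difluoromethyl member it is 10.9 kcal/mol; the gap is 2.0 kcal/mol, and the lower barrier is the difluoromethyl member's.

From the gas phase to the conductor-like model of toluene the 4-pyridyl member's barrier moves by +0.9 kcal/mol and the difluoromethyl member's by +1.5 kcal/mol; with its sign, as the difluoromethyl member's barrier less the 4-pyridyl member's, the gap reads -2.6 kcal/mol and then -2.0 kcal/mol: a move of 0.6 kcal/mol.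

Over 326 counted pairs, made of 312 reactions of this class, a gap moves by 0.3 kcal/mol in the median where a barrier moves by 0.9 kcal/mol (sizes alone), and by 0.7 kcal/mol or less in eight pairs of ten; of the 225 pairs whose gap is called in the gas phase, the order in the conductor-like model of toluene is the same in 211, the reverse in none and too close to call in 14; this pair is among those counted.

When a further pair of the class is taken up, take the gap in the gas phase as the estimate of the gap in the conductor-like model of toluene, usually to within 0.7 kcal/mol; against a gap's 0.3 kcal/mol, a barrier's own median move is 0.9 kcal/mol: twice as much or more; what is counted is what the change of medium does to a pair's gap, not the error of the continuum model.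

Here the gap moves by 0.6 kcal/mol, which is within the allowance of 0.7 kcal/mol; the pair's order holds: the difluoromethyl member has the lower barrier in the gas phase and in the conductor-like model of toluene.

How often such an estimate holds was counted on some computed cases of the class; for further cases it may hold less often.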